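Start with the groups on the ring of `O=[C:8]1[CH2:1][C:4](c2cccc(Cl)c2)=[C:6](Cl)[CH2:2][O:9]1`. C4 carries a phenyl ring with a chlorine at its meta position, and C6 carries a chlorine atom directly; these two are the alkene carbons of the ring. Next to C4 stands C1, a methylene, and next to C6 stands C2, a second methylene. Neither methylene carries anything beyond its two hydrogens. C1 is bonded to the carbonyl carbon C8, and C2 is bonded to the ring oxygen O9, which is bonded in turn to C8. Counted around, the ring of the reactant has five carbons and one oxygen, six atoms, and the ester group lies inside it: this molecule is a lactone.

The reaction as drawn is `O=[C:8]1[CH2:1][C:4](c2cccc(Cl)c2)=[C:6](Cl)[CH2:2][O:9]1>>O=[C:8]=[O:9].Clc1cccc([C:4](=[CH2:1])[C:6](Cl)=[CH2:2])c1`. Two ring bonds are cut: C1-C8 breaks and C2-O9 breaks, and the ring opens into two molecules. C8 leaves with its carbonyl oxygen and with O9 as carbon dioxide, `O=[C:8]=[O:9]`, and O9-C8 rises to a double bond. The four remaining ring carbons stay joined as an open chain, running C1, C4, C6, C2. In that chain C1-C4 rises to a double bond, C6-C2 rises to a double bond, and C4-C6 drops to a single bond. No bond forms between atoms that were unbonded in the reactant.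

The product left behind is the diene `[CH2:2]=[C:6](Cl)[C:4](=[CH2:1])c1cccc(Cl)c1`. The aryl ring stays on C4, one inner carbon of the diene, with its chlorine still at the meta position. The chlorine atom stays on C6, the other inner carbon. C1 and C2 become the two bare methylene ends.

This reaction's class has a card, which rests on 38 reactions of our own computing; each is, as drawn, a retro-hetero-Diels-Alder loss of carbon dioxide from a 3,6-dihydro-2-pyranone to a diene, and has a path that joins its two ends; all of them start from a 3,6-dihydro-2-pyranone with groups at positions 4 and 5, and have an aryl or hetaryl group as their varied group. At ωB97M-V/def2-TZVP//B3LYP-D3(BJ)/def2-SVP in the gas phase, all energies are electronic; a barrier counts from the minimum at the reactant end of the path. The card's median barrier is 44.5 kcal/mol, and eight of ten of its barriers lie between 43.0 kcal/mol and 48.5 kcal/mol. How far such an estimate carries, the members show: left out in turn and given the median of the others, they are missed by 1.7 kcal/mol on the mean; for 71% of them the estimate lies within two kcal/mol. The card's estimate for this reaction, made without it, comes to 44.5 kcal/mol. Computed for this reaction itself, the barrier is 45.5 kcal/mol. That lies inside the span of the card's middle eight tenths. At 1.0 kcal/mol too low, the estimate's miss is smaller than the card's mean error of 1.7 kcal/mol. At the saddle point, C1-C8 measures 1.70 Å to 1.78 Å in eight of ten of the card's reactions, 1.75 Å by the card's estimate and 1.73 Å in the calculation; C2-O9 measures 2.17 Å to 2.25 Å in eight of ten of the card's reactions, 2.22 Å by the card's estimate and 2.23 Å in the calculation. Judged by how far the bond changes have come, the transition state is central.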